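Three bonds have to be made or broken in `COC(C)(C)[C:5]#[CH:9].C1CO[BH:6]O1>>COC(C)(C)[C:5](=[CH2:9])[B:6]1OCCO1`: C5-B6 and C9-H6 form, and B6-H6 breaks. The step drawn here, read from left to right, is a hydroboration of an alkyne by a free monomeric borane, boron and hydrogen adding to one side over four centres. The alkyne `[CH:9]#[C:5]C(C)(C)OC` is terminal. Its triple bond joins C9, which carries one hydrogen of its own, to C5, which carries no hydrogen. The remaining neighbour of C5 is a carbon bearing two methyl groups and a methoxy group, and that carbon has no hydrogen either. The borane `[BH:6]1OCCO1` has B6 in a five-membered ring, bonded there to two oxygen atoms, and a two-carbon bridge links those oxygens. H6 is the one substituent on B6 outside the ring. The boron thus becomes attached to the internal alkyne carbon, the one beside the carbon with the methoxy group, and H6 to the terminal carbon. In the product `[CH2:9]=[C:5]([B:6]1OCCO1)C(C)(C)OC`, C5 bears the boron ring and C9 is a methylene end with the former H6 as one of its two hydrogens. B6 now has a carbon as its third neighbour, and C5-C9 is drawn as a double bond. Measured from the separated molecules, the two barriers share one level, B3LYP-D3(BJ)/def2-SVP, which also gave geometries and harmonic frequencies; each gas counts as ideal, 1 atm, 298.15 K; in this class two molecules meet at the saddle point. A free energy of activation holds more than the electronic barrier: the changes in zero-point energy and thermal enthalpy, and the entropy change times minus the temperature. This step's barrier is 28.8 kcal/mol in electronic energy and 41.6 kcal/mol in free energy: a correction of +12.8 kcal/mol. The entropy term alone comes to +13.2 kcal/mol: at the saddle point two molecules move as one unit, and free motion has turned into vibration. 126 of this class's steps give a median correction of +12.8 kcal/mol; their middle four fifths span +11.2 kcal/mol to +14.2 kcal/mol; the step told here lies inside that range. To estimate a further step of this class, add 12.8 kcal/mol to its electronic barrier and expect to be within 1.6 kcal/mol, as for at least four in five counted steps. Here: 28.8 kcal/mol plus 12.8 kcal/mol makes 41.6 kcal/mol, against 41.6 kcal/mol computed: 0.0 kcal/mol apart, inside the margin.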